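`C/[CH:5]=[S+:3]/[O-:2].FC(F)(F)[C:6]#[C:9]C(F)(F)F`

Both reactions share the alkyne `FC(F)(F)[C:6]#[C:9]C(F)(F)F`, whose triple bond C6-C9 carries a trifluoromethyl group at each end. Both also share a chain of three atoms in the second molecule: C5 is double-bonded to S3, S3 bears a formal positive charge, and S3 is single-bonded to O2, which bears a formal negative charge. Two bonds form in the same step, C5-C6 and O2-C9. They close a ring of five atoms: C5, S3, O2, C9 and C6. In the product, C5-S3 is a single bond and C6-C9 is the double bond of the ring. For the methyl member, the whole change reads `C/[CH:5]=[S+:3]/[O-:2].FC(F)(F)[C:6]#[C:9]C(F)(F)F>>C[C@@H:5]1[S:3][O:2][C:9](C(F)(F)F)=[C:6]1C(F)(F)F`.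

The two reactions differ in the group on C5: methyl in `C/[CH:5]=[S+:3]/[O-:2]`, cyanomethyl in `N#CC/[CH:5]=[S+:3]/[O-:2]`. C5 is an atom that gains a bond, and the varied group therefore sits directly on a reacting atom. In the second member, the cyano group stands on the methylene carbon attached to C5. How high is the barrier in each member? What happens to the new bond at the varied carbon, and what happens to the new bond at the other end of the chain? Do the two new bonds keep pace, and where does the step end?

Energies are given in electronic energy at ωB97M-V/def2-TZVP//B3LYP-D3(BJ)/def2-SVP in the gas phase, unless something else is named, and a barrier is counted from the separated molecules. In the calculation, going from the methyl member to the cyanomethyl member raises the barrier in electronic energy above the separated molecules at ωB97M-V/def2-TZVP//B3LYP-D3(BJ)/def2-SVP in the gas phase by 1.3 kcal/mol, from 12.8 kcal/mol to 14.1 kcal/mol.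

The bond to examine next is C5-C6, at the carbon that carries the varied group. The optimised structures have C5-C6 measuring 2.39 Å at the transition state of the methyl member and C5-C6 measuring 2.36 Å at the transition state of the cyanomethyl member. O2 and C9 stand at the other end of the chain, with S3 between O2 and the varied carbon. The calculation finds O2-C9 measuring 2.00 Å at the transition state of the methyl member and O2-C9 measuring 2.03 Å at the transition state of the cyanomethyl member.

Which of the two new bonds has come further in each member? Bond orders are Wiberg bond orders in the IAO basis, at B3LYP-D3(BJ)/def2-SVP. At the transition state of the methyl member, O2-C9 and C5-C6 are about equally far along, and at the transition state of the cyanomethyl member, O2-C9 and C5-C6 are about equally far along. Set side by side, the mean share of their change in bond order that the two forming bonds have made at the transition state of the methyl member, 28%, and that at the transition state of the cyanomethyl member, 28%, are about the same. As for the position on the path, the transition state is early in both members. The evenness of the two bond changes comes out as a synchronicity of 0.93 at the transition state of the methyl member and a synchronicity of 0.98 at the transition state of the cyanomethyl member.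

Where does the step end? The calculation has the reaction energy in electronic energy between the separate, relaxed molecules of the two sides at ωB97M-V/def2-TZVP//B3LYP-D3(BJ)/def2-SVP in the gas phase for the cyanomethyl member, -61.6 kcal/mol, is lower than that for the methyl member, -59.5 kcal/mol. For comparison, the barrier in electronic energy above the separated molecules at B3LYP-D3(BJ)/def2-SVP in the gas phase for the methyl member, 2.9 kcal/mol, and that for the cyanomethyl member, 3.8 kcal/mol, are about the same.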